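How high is the barrier of this step, and how long are its two changing bonds at the transition state?

That is a good pair of questions, so let us begin with what the forecaster could see, and what not. It could see the drawn structures and which bonds change; it could see no number from the calculation. You can look at the same drawing: `Cn1cc(C(=O)Nc2ccc(F)cc2F)c(Oc2ccc([S@:2]([CH2:3][CH:7]=[CH2:5])=[O:9])c(C(F)(F)F)c2)n1>>c1c(c(Oc2ccc([S:2][O:9][CH2:5][CH:7]=[CH2:3])c(c2)C(F)(F)F)nn1C)C(=O)Nc1c(F)cc(F)cc1`.

In kind, the step is a [2,3]-sigmatropic shift of an allyl sulfoxide.

Now read the structures slowly. In the reactant S2 carries O9 and C3, and C3 is joined through C7 to the terminal carbon C5 of the double bond. In the product O9 is bonded to both S2 and C5, and the double bond joins C7 and C3. Read off the drawing, C5-O9 forms and C3-S2 breaks. C5-C7 turns into a single bond, C7-C3 turns into a double bond, and S2-O9 becomes single. S2 stands on an aryl ring with a trifluoromethyl group next to the sulfur-bearing carbon.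

Here is the forecaster's reasoning. The forecaster reasoned that C3-S2 was long and weak, and that it should be stretched at the saddle point. The forecaster assumed that the forming C5-O9 bond would stay long there. The forecaster inferred a barrier from how readily such sulfoxides racemize. The forecaster reasoned that the trifluoromethyl group should help to stabilize the charge developing on the sulfur fragment, and that the barrier should lie slightly below that estimate.

Now we turn to the calculation, and to your first question.

The source of both energies and geometries is a neural network potential named OrbMol v2.

Barriers count from the reactant-side minimum, as gas-phase electronic energy, except where stated.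

This step comes with a 23.8 kcal/mol barrier. The path started from one starting conformer.

The blind guess of 19.5 kcal/mol for the barrier came out 4.3 kcal/mol too low.

Next comes a reaction energy that comes to 0.2 kcal/mol between the path's two minima.

Your second question concerns the bonds themselves, and it helps to fix one term. GFN2-xTB gave the Wiberg bond orders. Of the bonds that form and break, the computation gives C5-O9 with a bond order of 0.37 in the transition state and C3-S2 with a bond order of 0.33. Beside them stand S2-O9 with a bond order of 1.59, C7-C3 with a bond order of 1.53 and C5-C7 with a bond order of 1.42.

Let us take the lengths one bond at a time. For the bond that breaks, the optimised structures have C3-S2 at 1.84 Å at the path's start and C3-S2 at 2.44 Å in the transition structure. The forecast of 2.38 Å for C3-S2 ended up 0.06 Å too short.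

For the bond that forms, the computed geometries have C5-O9 of length 1.45 Å at the path's end and C5-O9 at 1.99 Å in the transition structure. The guess of 2.12 Å for C5-O9 turned out 0.13 Å too long. The potential approximates ωB97M-V/def2-TZVPD. To match DFT on similar steps, the energy of the saddle point was lowered by three tenths of a kcal/mol.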